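Which groups sit on the reacting atoms of `C1CC1[N+:5](=[CH2:7])[O-:2].C/[N:8]=[CH:4]/CCC#N>>C[N:8]1[O:2][N:5](C2CC2)[CH2:7][C@H:4]1CCC#N`? In `[CH2:7]=[N+:5]([O-:2])C1CC1` the cyclopropyl ring stands on N5, which bears the formal positive charge and links O2, with its formal negative charge, to the methylene end C7. In `C/[N:8]=[CH:4]/CCC#N` a methyl group stands on N8, and C4 carries one hydrogen and a chain of two methylene units ending in the cyano group.

Which bonds change on the way to `C[N:8]1[O:2][N:5](C2CC2)[CH2:7][C@H:4]1CCC#N`? Two bonds form, C7-C4 and O2-N8. C7-N5 drops to a single bond, and C4-N8 drops to a single bond. The product has a new ring of five atoms, and the cyclopropyl ring stays as drawn. The step drawn here, read from left to right, is a 1,3-dipolar cycloaddition of a nitrone to an imine. This way round is one of two ways in which these two partners could add; calculation alone does not settle which way such partners take in an experiment.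

The transition state of this path has the exo shape. Three questions are open. How high is the barrier of this step? From which starting point is it counted? How does the number move when the level of theory or the surrounding medium changes?

A barrier needs a convention before it can carry a number: the level is ωB97M-V/def2-TZVP//B3LYP-D3(BJ)/def2-SVP in the gas phase, the energies are given in electronic energy and a barrier is counted from the separated molecules, unless something else is named. The calculation gives this step a 21.2 kcal/mol barrier above the separated molecules, in electronic energy at ωB97M-V/def2-TZVP//B3LYP-D3(BJ)/def2-SVP in the gas phase.

From where else can the count start? The two partners also form a complex at the reactant end of the path, a minimum of its own. The same saddle point then carries a 26.6 kcal/mol barrier above the complex of the two partners, in electronic energy at ωB97M-V/def2-TZVP//B3LYP-D3(BJ)/def2-SVP in the gas phase.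

How far apart do the two starting points lie at the level that produced the geometries? Counted from the complex of the two partners the barrier in electronic energy at B3LYP-D3(BJ)/def2-SVP in the gas phase is 6.8 kcal/mol higher than counted from the separated molecules. Keep basis-set superposition in mind: with a double-zeta basis, partners that sit close use each other's basis functions, so the complex and the saddle point both come out a few kcal/mol too low relative to the separated molecules.

What do other levels of theory make of the same structures? One set of structures, the saddle point and the minima on both sides as optimised at B3LYP-D3(BJ)/def2-SVP, gives a barrier in electronic energy above the separated molecules in the gas phase of 14.8 kcal/mol at B3LYP-D3(BJ)/def2-SVP, 17.4 kcal/mol at M06-2X/6-31G(d), 13.0 kcal/mol at PBE0-D3(BJ)/def2-SVP and 21.2 kcal/mol at ωB97M-V/def2-TZVP.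

Two of these levels can also be read as shifts away from the level that produced the geometries. Going from B3LYP-D3(BJ)/def2-SVP to M06-2X/6-31G(d)//B3LYP-D3(BJ)/def2-SVP, in electronic energy in the gas phase, raises the barrier, counted from the separated molecules, by 2.6 kcal/mol. Going from B3LYP-D3(BJ)/def2-SVP to PBE0-D3(BJ)/def2-SVP//B3LYP-D3(BJ)/def2-SVP, in electronic energy in the gas phase, lowers the barrier, counted from the separated molecules, by 1.8 kcal/mol.

What happens when a continuum takes the place of the empty surroundings? Two models of one solvent come first: at B3LYP-D3(BJ)/def2-SVP, in electronic energy, a conductor-like polarizable continuum model of acetonitrile in place of the gas phase raises the barrier, counted from the separated molecules, by 2.8 kcal/mol, and at B3LYP-D3(BJ)/def2-SVP, in electronic energy, the SMD (solvation model based on density) continuum model of acetonitrile in place of the gas phase raises the barrier, counted from the separated molecules, by 1.9 kcal/mol. Two models of a second solvent come next: at B3LYP-D3(BJ)/def2-SVP, in electronic energy, a conductor-like polarizable continuum model of toluene in place of the gas phase raises the barrier, counted from the separated molecules, by 1.5 kcal/mol, and at B3LYP-D3(BJ)/def2-SVP, in electronic energy, the SMD (solvation model based on density) continuum model of toluene in place of the gas phase raises the barrier, counted from the separated molecules, by 1.5 kcal/mol.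

Where does the step lead? The path carries an 11.1 kcal/mol reaction energy between the minima at the two ends of the path, in electronic energy at B3LYP-D3(BJ)/def2-SVP in the gas phase. It also carries a 6.9 kcal/mol reaction energy between the minima at the two ends of the path, in electronic energy at ωB97M-V/def2-TZVP//B3LYP-D3(BJ)/def2-SVP in the gas phase.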